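What happens in this step, `c1[c:6]c(N(C(=O)Nc2c(c(ccc2)F)Cl)C[CH:4]=[CH2:3])c(c(c1Cl)C(N1CCCC1)=O)O>>Fc1c(c(NC(=O)N2C[C@H:4]([CH2:3])[c:6]3cc(Cl)c(C(N4CCCC4)=O)c(c23)O)ccc1)Cl`, and how high is its barrier?

C4-C6 has to form, and it is the one new bond; no bond has to break. C3-C4, a double bond in the reactant, drops to a single bond in the product. Now look at what surrounds these atoms. In the reactant, C6 is the ring carbon with the unpaired electron. One of its ring neighbours bears the nitrogen, and the other bears hydrogen and stands next to the carbon with the chlorine. The nitrogen carries the allyl group, in which C4 is the inner alkene carbon and C3 the terminal one. It also carries a urea carbonyl that leads to the chlorofluorophenyl ring. In the product, C3 is a methylene end with the unpaired electron.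

Read left to right, the step is a five-membered ring closure by an aryl radical onto an allyl group.

Two questions about geometry come next. How close are C4 and C6 in the transition state, and how far has C3-C4 stretched there? The transition state shows a C4-C6 distance of 2.33 Å in the transition structure and C3-C4 measuring 1.35 Å at the saddle point. The reactant has C3-C4 of length 1.32 Å at the start of the path. For comparison, the product has C4-C6 measuring 1.52 Å at the product end of the path and C3-C4 measuring 1.49 Å at the end of the path.

How high, then, is the transition state? The energies and geometries are those of the neural network potential OrbMol v2. For what comes next, the zero is the path's first minimum, in gas-phase electronic energy. The calculation returns a barrier of 3.3 kcal/mol. One starting conformer lies behind the barrier.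

And where does the step finish? It comes out with a -33.4 kcal/mol reaction energy, from the first minimum to the last. The potential was trained to match ωB97M-V with def2-TZVPD.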